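Take the two molecules as drawn, `[CH:5]1=[CH:6][C@H:3](Cc2ccccc2)[CH2:2]1` and `[CH:5]1=[CH:6][C@@H:3](Oc2ccccc2)[CH2:2]1`. Each is a cyclobutene, a ring of four carbons with one double bond. What differs between them? Only the group on C3, the saturated ring carbon next to the double bond. The benzyl member carries a methylene there with a phenyl ring behind it, and the phenoxy member carries an oxygen with a phenyl ring behind it.

Now see what the reaction does: `c1ccc(C[C@H:3]2[CH:6]=[CH:5][CH2:2]2)cc1>>c1ccc(C/[CH:3]=[CH:6]/[CH:5]=[CH2:2])cc1`. C3-C2 breaks and the ring opens. C3-C6 rises to a double bond, C5-C2 rises to a double bond, and C6-C5 drops to a single bond. The group you changed sits directly on one end of the bond that breaks.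

What should that change do to the barrier? The forecaster reasoned that the oxygen's lone pair would mix with the pi system forming as the ring opens, and that this would stabilise the transition state. It thought the benzyl group would bring no such lone pair and only a weak influence. The forecaster thought the methylene would insulate the phenyl ring from C3. It judged that the phenyl ring on the oxygen would share part of the lone-pair density and would reduce that stabilisation without erasing it. The forecaster concluded that the phenoxy member would have the lower barrier, and it guessed a size for the gap.

Energies are given in electronic energy at ωB97M-V/def2-TZVP//B3LYP-D3(BJ)/def2-SVP in the gas phase, unless something else is named, and a barrier is counted from the reactant at its lowest located minimum. The blind forecast that the phenoxy member would have the lower barrier holds: the barrier in electronic energy above the reactant at its lowest located minimum at ωB97M-V/def2-TZVP//B3LYP-D3(BJ)/def2-SVP in the gas phase for the benzyl member, 35.7 kcal/mol, is higher than that for the phenoxy member, 30.7 kcal/mol. As for the size of the gap, the blind forecast of 4.0 kcal/mol for the gap by which the phenoxy member would lie below the other, both barriers taken in electronic energy above the reactant at its lowest located minimum at ωB97M-V/def2-TZVP//B3LYP-D3(BJ)/def2-SVP in the gas phase, came out 1.0 kcal/mol too small, which counts as a hit. For this pair, the barrier in electronic energy above the reactant at its lowest located minimum at ωB97M-V/def2-TZVP//B3LYP-D3(BJ)/def2-SVP in the gas phase of the phenoxy member lies 5.0 kcal/mol below that of the benzyl member.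

Now look at each transition state. Which bond do you ask about? Start where the group stands, at the bond that breaks. C3-C2 at the transition state of the benzyl member, 2.15 Å, and that bond at the transition state of the phenoxy member, 2.13 Å, are about the same. Bond orders are Wiberg bond orders in the IAO basis and charges are IAO charges, at B3LYP-D3(BJ)/def2-SVP. And where on the path does each saddle point stand? The transition state is central in both members.

Next come the two ends of that breaking bond, one carbon at a time. What charge do you find on the carbon that carries the group? The charge on C3 at the transition state of the phenoxy member, 0.08 e, is more positive than that at the transition state of the benzyl member, -0.09 e. And at its partner, the methylene end of the ring? The charge on C2 at the transition state of the phenoxy member, -0.31 e, is more negative than that at the transition state of the benzyl member, -0.27 e.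

Now follow the step to its end. Both products are open-chain dienes, with C3-C6 and C5-C2 as the double bonds and the group on C3. How do the two reaction energies compare? The reaction energy in electronic energy between the separate, relaxed molecules of the two sides at ωB97M-V/def2-TZVP//B3LYP-D3(BJ)/def2-SVP in the gas phase for the benzyl member, -9.8 kcal/mol, and that for the phenoxy member, -9.5 kcal/mol, are about the same.

One more pair of barriers remains for you to read beside the first. The barrier in electronic energy above the reactant at its lowest located minimum at B3LYP-D3(BJ)/def2-SVP in the gas phase for the benzyl member, 33.4 kcal/mol, is higher than that for the phenoxy member, 27.0 kcal/mol.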